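Reading `COC(=O)[N:6]=[N+:7]=[N-:5].CC/[CH:4]=[CH:1]/C>>CC[C@H:4]1[N:5]=[N:7][N:6](C(=O)OC)[C@@H:1]1C` for bonds to make and break: N6-C1 and N5-C4 are the two new bonds, C1-C4 drops to a single bond and N6-N7 drops to a single bond. As drawn, from left to right, this step is a 1,3-dipolar cycloaddition of an azide to an alkene. The azide is methyl azidoformate, with a methoxycarbonyl group on N6 and the nitrogen chain N6, N7, N5, the formal plus charge on N7 and the formal minus charge on N5. The alkene is a pentene, its double bond between C1 and C4 drawn trans, with a methyl group on C1, an ethyl group on C4 and one hydrogen on each of these two carbons. The product is an uncharged five-membered ring of C1, C4, N5, N7 and N6, with a double bond between N5 and N7. In it, the nitrogen carrying the methoxycarbonyl group is bonded to the methyl-bearing carbon, and the unsubstituted end nitrogen to the ethyl-bearing carbon. C1 and C4 are both stereocentres as drawn in the product. As its zero a barrier has the separated molecules; the structures are the gas-phase ones throughout, and a solvent model is laid on them in single-point calculations; the barriers told here are electronic energies, all at B3LYP-D3(BJ)/def2-SVP. For this step the calculation gives a barrier of 13.0 kcal/mol in the gas phase and of 13.4 kcal/mol in a conductor-like polarizable continuum model of toluene, a shift of +0.4 kcal/mol with the change of medium. With 759 steps of this class counted, the shifts centre on a median of +0.9 kcal/mol, with eight of ten inside +0.4 kcal/mol to +1.6 kcal/mol; this step, itself counted, lies at the lower edge of that span. If a further step of this class is in question, add 0.9 kcal/mol to its barrier in the gas phase to estimate the one in the conductor-like model of toluene; the margin on that is 0.7 kcal/mol, the farthest that the span runs from its median; what the margin covers is the shift's spread among the counted steps, not a model's error; more than half of the median shift is margin here (0.7 kcal/mol of 0.9 kcal/mol): the direction carries to a further step, the size much less so. Taking this step as the case, 13.0 kcal/mol plus 0.9 kcal/mol is 13.9 kcal/mol, while the conductor-like model of toluene gives 13.4 kcal/mol; the two lie 0.5 kcal/mol apart, inside the margin; with nothing added the gap would be 0.4 kcal/mol: on this step the rule does worse than leaving the barrier as it is. With the geometries unchanged, a better level, ωB97M-V/def2-TZVP, gives this step a gas-phase barrier of 20.3 kcal/mol.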